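The ring in which the bonds change has to be found, and the step as drawn supplies its atoms: `CNC(=O)/[CH:3]=[CH:6]/[CH2:2][O:4][C:7](C(F)(F)F)=[NH:5]>>CNC(=O)[C@H:3]([CH:6]=[CH2:2])[NH:5][C:7](C(F)(F)F)=[O:4]`. As drawn, from left to right, this step is a [3,3]-sigmatropic rearrangement of an allylic imidate to an amide (the Overman type). At the saddle point six reacting atoms make up that ring, in the sequence C3, C6, C2, O4, C7, N5, and its shape there is a chair. What do the drawn structures require of those atoms? N5-C3 forms and O4-C2 breaks. C7-O4 rises to a double bond, N5-C7 drops to a single bond, C2-C6 rises to a double bond and C6-C3 drops to a single bond.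

The saddle point and the minima on both sides were optimised at B3LYP-D3(BJ)/def2-SVP, and every other level here is a single point on those geometries. The level is B3LYP-D3(BJ)/def2-SVP in the gas phase, the energies are given in electronic energy and a barrier is counted from the reactant at its lowest located minimum, unless something else is named. A careful reader asks what such a barrier is worth before accepting it. What becomes of it at B3LYP-D3(BJ)/def2-TZVP? And what at PBE0-D3(BJ)/def2-SVP, ωB97X-D/def2-SVP and M06-2X/6-31G(d)?

Take the change of basis set to begin with: in electronic energy in the gas phase, the change from B3LYP-D3(BJ)/def2-SVP to B3LYP-D3(BJ)/def2-TZVP//B3LYP-D3(BJ)/def2-SVP moves the barrier, counted from the reactant at its lowest located minimum, by 0.3 kcal/mol: the two values count as about the same. Another functional on the original basis set is the next thing to test, and in electronic energy in the gas phase, the change from B3LYP-D3(BJ)/def2-SVP to PBE0-D3(BJ)/def2-SVP//B3LYP-D3(BJ)/def2-SVP raises the barrier, counted from the reactant at its lowest located minimum, by 4.1 kcal/mol. A third functional on that basis set needs the same test: in electronic energy in the gas phase, the change from B3LYP-D3(BJ)/def2-SVP to ωB97X-D/def2-SVP//B3LYP-D3(BJ)/def2-SVP raises the barrier, counted from the reactant at its lowest located minimum, by 7.1 kcal/mol. The remaining level differs in functional and basis set alike, and in electronic energy in the gas phase, the change from B3LYP-D3(BJ)/def2-SVP to M06-2X/6-31G(d)//B3LYP-D3(BJ)/def2-SVP raises the barrier, counted from the reactant at its lowest located minimum, by 8.1 kcal/mol.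

Those are differences, so what are the barriers themselves? The starting point is a barrier that comes to 30.0 kcal/mol above the reactant at its lowest located minimum, in electronic energy at B3LYP-D3(BJ)/def2-SVP in the gas phase. Beside it stands a barrier that comes to 29.7 kcal/mol above the reactant at its lowest located minimum, in electronic energy at B3LYP-D3(BJ)/def2-TZVP//B3LYP-D3(BJ)/def2-SVP in the gas phase. Next in the sequence comes a barrier that comes to 34.1 kcal/mol above the reactant at its lowest located minimum, in electronic energy at PBE0-D3(BJ)/def2-SVP//B3LYP-D3(BJ)/def2-SVP in the gas phase. Then there is a barrier that comes to 37.1 kcal/mol above the reactant at its lowest located minimum, in electronic energy at ωB97X-D/def2-SVP//B3LYP-D3(BJ)/def2-SVP in the gas phase. The sequence closes with a barrier that comes to 38.1 kcal/mol above the reactant at its lowest located minimum, in electronic energy at M06-2X/6-31G(d)//B3LYP-D3(BJ)/def2-SVP in the gas phase.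

What of the other end of the path, where the product stands? The calculation assigns the step a -20.0 kcal/mol reaction energy between the reactant and the product, each at its lowest located minimum, in electronic energy at B3LYP-D3(BJ)/def2-SVP in the gas phase. Beside it stands a -17.7 kcal/mol reaction energy between the reactant and the product, each at its lowest located minimum, in electronic energy at B3LYP-D3(BJ)/def2-TZVP//B3LYP-D3(BJ)/def2-SVP in the gas phase. Next in the sequence comes a -21.1 kcal/mol reaction energy between the reactant and the product, each at its lowest located minimum, in electronic energy at PBE0-D3(BJ)/def2-SVP//B3LYP-D3(BJ)/def2-SVP in the gas phase. Then there is a -21.4 kcal/mol reaction energy between the reactant and the product, each at its lowest located minimum, in electronic energy at ωB97X-D/def2-SVP//B3LYP-D3(BJ)/def2-SVP in the gas phase. The sequence closes with a -17.2 kcal/mol reaction energy between the reactant and the product, each at its lowest located minimum, in electronic energy at M06-2X/6-31G(d)//B3LYP-D3(BJ)/def2-SVP in the gas phase.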